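How high is the barrier when the dimethylamine meets this substrate, and how long are the two changing bonds at the saddle point?

Seeing `N1(CCN(CC1)C)c1nc(NC(C)C)c[c:8]([Cl:7])n1.C[NH:9]C>>c1(nc(n[c:8](c1)[NH+:9](C)C)N1CCN(C)CC1)NC(C)C.[Cl-:7]`, the forecaster thought of the separation of charge before anything else: in the gas phase nothing but the partners themselves would stabilise it. What happens here is an attack of a neutral amine at a chlorine-bearing heteroaryl carbon.

Read the drawing with care. C8 bears Cl7 in a six-membered ring that holds two nitrogens, and the same ring bears an isopropylamino group and a methylpiperazine group. C8-N9 forms and C8-Cl7 breaks. N9 keeps its hydrogen in the product, which carries a positive charge beside the chloride.

Now the reasoning from those structures. The forecaster argued that the two groups on the ring would feed charge into it and make it a poor acceptor. It reasoned that the ring nitrogens would then have less capacity to take up charge. The dimethylamine should be a good nucleophile, but it should pay heavily for a charge-separated structure in the gas phase. The forecaster concluded that the ring would hold no stable adduct, and that bonding to N9 and loss of chloride would have to proceed together. It pictured a fairly advanced transition state. One would expect the new carbon-nitrogen bond to be close to its final length, and the carbon-chlorine bond should be stretched beyond its normal length. The chloride should separate substantially to gain its charge. The forecaster inferred one figure for the barrier and one length for each changing bond.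

Let us turn to the calculation. OrbMol v2 (a neural network potential) provided the energies and geometries. Counting starts at the partners' complex, in gas-phase free energy (Grimme's treatment of low modes, 298 K, 1 atm).

The climb comes out as a barrier of 25.3 kcal/mol. The blind forecast of 38.0 kcal/mol for the barrier lies 12.7 kcal/mol over the calculated value. The step as a whole has a -15.0 kcal/mol reaction energy from one end of the path to the other, the products lying together as an ion pair. One arrangement and conformer of the partners was followed, and a lower one may exist.

Next comes the structure of the saddle point. GFN2-xTB provided both the charges and the Wiberg bond orders. The two changing bonds appear there as C8-N9 with a bond order of 0.55 at the transition state and C8-Cl7 with a bond order of 0.72. On the two partners, the substrate has taken up electron density at the saddle point, and the dimethylamine has given up electron density at the saddle point.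

Two reference lengths help here: the computation yields C8-Cl7 of length 1.74 Å at the reactant end and C8-N9 measuring 1.46 Å at the product end of the path. Against these stands the optimised saddle point, with C8-N9 measuring 1.74 Å at the saddle. The forecast of 1.65 Å for C8-N9 is 0.09 Å shorter than the calculated value. The bond to chlorine appears there as C8-Cl7 measuring 1.92 Å at the transition state. The forecast of 2.35 Å for C8-Cl7 is 0.43 Å longer than the calculated value. The potential aims to copy ωB97M-V with def2-TZVPD. The energy of the saddle point was lowered by three tenths of a kcal/mol, a shift fitted to DFT on like steps.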